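`[CH:5]#[N+:9][NH-:7].C/[CH:1]=[CH:2]/CC#N`

Five atoms make up the ring in which the bonds change at the saddle point, C5, N9, N7, C2 and C1, and the step that holds this ring is drawn as `[CH:5]#[N+:9][NH-:7].C/[CH:1]=[CH:2]/CC#N>>C[C@H:1]1[CH:5]=[N:9][NH:7][C@@H:2]1CC#N`. As drawn, from left to right, this step is a 1,3-dipolar cycloaddition of a nitrile imine to an alkene.

What can be read from the drawing alone? C1 carries a methyl group, and C2 carries a methylene that bears the cyano group. Two bonds form, C5-C1 and N7-C2. C1-C2 drops to a single bond, and C5-N9 is drawn triple on the left and double on the right.

A drawing gives no height. How high is the saddle point, and how far does that height depend on the level used? The saddle point and the minima on both sides were optimised at B3LYP-D3(BJ)/def2-SVP, and each other level named below is a single point on those structures. Here the level is B3LYP-D3(BJ)/def2-SVP in the gas phase, energies are told in electronic energy and a barrier is measured from the separated molecules, save where something else is named.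

A sceptic begins by changing one thing at a time. What does a change of basis set alone do, with the functional kept?

In electronic energy in the gas phase, the change from B3LYP-D3(BJ)/def2-SVP to B3LYP-D3(BJ)/def2-TZVP//B3LYP-D3(BJ)/def2-SVP raises the barrier, counted from the separated molecules, by 2.2 kcal/mol. And what does the dispersion term contribute on the original basis set? At B3LYP-D3(BJ)/def2-SVP, in electronic energy, the D3(BJ) dispersion term lowers the barrier, counted from the separated molecules, by 5.9 kcal/mol.

The next level has neither the dispersion term nor the original basis set, and two things change at once. What is the effect of that change? In electronic energy in the gas phase, the change from B3LYP-D3(BJ)/def2-SVP to B3LYP/6-31G(d)//B3LYP-D3(BJ)/def2-SVP raises the barrier, counted from the separated molecules, by 4.7 kcal/mol.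

The remaining two levels share a functional of their own and differ in basis set. What does each of them do to the number? In electronic energy in the gas phase, the change from B3LYP-D3(BJ)/def2-SVP to M06-2X/6-31G(d)//B3LYP-D3(BJ)/def2-SVP raises the barrier, counted from the separated molecules, by 1.1 kcal/mol. The second of the pair needs its own entry: in electronic energy in the gas phase, the change from B3LYP-D3(BJ)/def2-SVP to M06-2X/6-311+G(d,p)//B3LYP-D3(BJ)/def2-SVP raises the barrier, counted from the separated molecules, by 2.0 kcal/mol.

Those are differences, and a careful reader also wants the heights themselves, in the same order. The starting point is a barrier of 5.3 kcal/mol above the separated molecules, in electronic energy at B3LYP-D3(BJ)/def2-SVP in the gas phase. Next comes a barrier of 7.5 kcal/mol above the separated molecules, in electronic energy at B3LYP-D3(BJ)/def2-TZVP//B3LYP-D3(BJ)/def2-SVP in the gas phase. The saddle point then stands at a barrier of 11.2 kcal/mol above the separated molecules, in electronic energy at B3LYP/def2-SVP//B3LYP-D3(BJ)/def2-SVP in the gas phase. The following entry is a barrier of 10.0 kcal/mol above the separated molecules, in electronic energy at B3LYP/6-31G(d)//B3LYP-D3(BJ)/def2-SVP in the gas phase. The calculation then finds a barrier of 6.4 kcal/mol above the separated molecules, in electronic energy at M06-2X/6-31G(d)//B3LYP-D3(BJ)/def2-SVP in the gas phase. The last entry is a barrier of 7.3 kcal/mol above the separated molecules, in electronic energy at M06-2X/6-311+G(d,p)//B3LYP-D3(BJ)/def2-SVP in the gas phase.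

One more question stays open: what do the two ends of the step do from level to level? Taken in the same order, the list opens with a reaction energy that comes to -62.8 kcal/mol between the separate, relaxed molecules of the two sides, in electronic energy at B3LYP-D3(BJ)/def2-SVP in the gas phase. Next comes a reaction energy that comes to -56.8 kcal/mol between the separate, relaxed molecules of the two sides, in electronic energy at B3LYP-D3(BJ)/def2-TZVP//B3LYP-D3(BJ)/def2-SVP in the gas phase. The list goes on with a reaction energy that comes to -56.7 kcal/mol between the separate, relaxed molecules of the two sides, in electronic energy at B3LYP/def2-SVP//B3LYP-D3(BJ)/def2-SVP in the gas phase. The entry behind it is a reaction energy that comes to -58.7 kcal/mol between the separate, relaxed molecules of the two sides, in electronic energy at B3LYP/6-31G(d)//B3LYP-D3(BJ)/def2-SVP in the gas phase. Then the step shows a reaction energy that comes to -72.2 kcal/mol between the separate, relaxed molecules of the two sides, in electronic energy at M06-2X/6-31G(d)//B3LYP-D3(BJ)/def2-SVP in the gas phase. The list closes with a reaction energy that comes to -68.1 kcal/mol between the separate, relaxed molecules of the two sides, in electronic energy at M06-2X/6-311+G(d,p)//B3LYP-D3(BJ)/def2-SVP in the gas phase.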